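`n1([cH:7][cH:5]c2c(-c3ccco3)ccnc12)Cc1ccc(OC)cc1.[CH3:8]`

A: In the reactant, C7 is bonded to the ring nitrogen, which carries a methoxybenzyl group. C5 is bonded to C7 and to a ring-fusion carbon of the pyridine ring, and the furyl group sits on the neighbouring pyridine carbon. Here is the step: `n1([cH:7][cH:5]c2c(-c3ccco3)ccnc12)Cc1ccc(OC)cc1.[CH3:8]>>[CH:5]1[C@@H:7]([CH3:8])N(Cc2ccc(OC)cc2)c2nccc(-c3occc3)c12`

B: How do you class it?

A: In kind, the step is an attack of a small carbon radical on a ring carbon of a five-membered aromatic ring.

B: Which bonds change?

A: C7-C8 forms, and C7-C5 falls to a single bond.

B: What would one expect from the structures alone?

A: The forecaster reasoned that attack should disrupt the cyclic conjugation of the five-membered ring. It expected an intrinsic barrier between those of a styrene-like alkene and of attack on benzene. The forecaster argued that the strong double-bond character of C5-C7 should help the addition. It assumed that the new radical on C5 should be well stabilised. It reasoned that joining two species should cost translational and rotational entropy on top of the electronic barrier.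

B: And the transition state?

A: The forecaster expected an early transition state. It reasoned that the lost ring conjugation should make it slightly less early than for a reactive alkene.

B: What does the calculation show there?

A: The transition state has C7-C8 at 2.25 Å at the saddle, beside C7-C5 measuring 1.39 Å in the transition structure. The guess of 2.30 Å for C7-C8 ended up 0.05 Å too long.

B: How do those bonds look on either side?

A: The reactant has C7-C5 of length 1.36 Å at the start of the path. The product has C7-C8 of length 1.53 Å in the path's last minimum, beside C7-C5 at 1.50 Å at the product end.

B: Now the energies.

A: Gas-phase free energy (1 atm, 298 K, low modes after Grimme) is meant, measured from the isolated molecules. The neural network potential OrbMol v2 provided both geometries and energies.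

B: How high is the step?

A: The computation yields a barrier of 18.1 kcal/mol. The blind forecast of 15.5 kcal/mol for the barrier turned out 2.6 kcal/mol too low. The path was followed from a single starting conformer.

B: And the two sides against each other?

A: This step has a -15.8 kcal/mol reaction energy, between the separate, relaxed molecules of the two sides. The potential aims to copy ωB97M-V/def2-TZVPD. The energy of the separated reactants was raised by four tenths of a kcal/mol, a correction fitted to DFT on related steps.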